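For `[CH3:9][CH3:2].[H]/N=C(C)\[C:6](C)=[N:1]\[H]>>[CH2:9]=[CH2:2].[H]/N=C(/C)[CH:6](C)[NH2:1]`, which bonds have to be made and broken, what barrier does the step carry in two kinds of calculation, and what allowance does a next step of its class need?

A class here gathers steps in which the same bonds change; in this step a carbon-hydrogen bond forms, a hydrogen-nitrogen bond forms, two carbon-hydrogen bonds break, a carbon-carbon single bond becomes a double bond and a carbon-nitrogen double bond becomes a single bond; its fellow members are steps that start from two molecules, from a public data set, recomputed here. In the steps of one class the same bonds change and the same ones share an atom; the members have at most 9 non-hydrogen atoms.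

C6-H9 and N1-H2 have to be made; C9-H9 and C2-H2 have to be broken. One molecule is ethane, whose two carbons are C9 and C2, joined by a single bond. H9 is one of the three hydrogens on C9, and H2 is one of the three on C2. The other molecule is a diimine, a chain of two imine carbons joined by a single bond. One of these carbons is C6, which bears a methyl group and carries a double bond to N1. N1 bears one hydrogen. The other imine carbon bears a methyl group and a double bond to a second nitrogen, which also bears one hydrogen. H9 goes from C9 to C6, and H2 goes from C2 to N1. At the saddle point the reacting atoms C6, H9, C9, C2, H2 and N1 form a ring of six atoms. C2-C9 rises to a double bond, which gives ethene, and C6-N1 drops to a single bond. In the second product C6 now bears the former H9, and N1 is an amino nitrogen with the former H2 as its new hydrogen.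

Geometries from B3LYP-D3(BJ)/def2-SVP; on them electronic energies in the gas phase, barriers from the separated molecules. 50.8 kcal/mol at M06-2X/def2-TZVP, 52.8 kcal/mol at ωB97M-V/def2-TZVP: this step's barrier moves by +2.0 kcal/mol between the two. That move has a median of +1.1 kcal/mol in its class (54 steps computed alike) and runs from +0.3 kcal/mol to +1.8 kcal/mol in eight of ten: this step lies over the upper end of that span. The barrier at ωB97M-V/def2-TZVP of a next step computed alike is estimated by its barrier at M06-2X/def2-TZVP with the class's median added, give or take 0.8 kcal/mol: the sum lay that near in eight of ten or more of the steps counted. This step's own barriers, 50.8 kcal/mol at M06-2X/def2-TZVP and 52.8 kcal/mol at ωB97M-V/def2-TZVP, differ by 2.0 kcal/mol; once the median is added the distance is 0.9 kcal/mol (the sum: 51.9 kcal/mol): outside the allowance. This step is itself among the 54 steps counted.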